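Groups first, read off the labelled reactant `CC(=O)[C:11]1=[CH:8][C@@H:5]2[CH:2]=[C:10](C(F)(F)F)[C@H:9]1[C:1](=O)[O:4]2`. C11 carries the acetyl group and C10 carries the trifluoromethyl group. Both of these carbons are bonded to the bridgehead C9, and C9 also holds the carbonyl carbon C1. The other bridgehead is C5, which holds the oxygen O4 and has C2 and C8 as its ring neighbours. So the six-membered carbocycle runs C9, C11, C8, C5, C2, C10, and a two-atom bridge of C1 and O4 spans C9 and C5. The carbocycle is drawn with two double bonds, C11-C8 and C10-C2.

The step as drawn: `CC(=O)[C:11]1=[CH:8][C@@H:5]2[CH:2]=[C:10](C(F)(F)F)[C@H:9]1[C:1](=O)[O:4]2>>O=[C:1]=[O:4].CC(=O)[c:11]1[cH:9][c:10](C(F)(F)F)[cH:2][cH:5][cH:8]1`. The step drawn here, read from left to right, is a retro-Diels-Alder loss of carbon dioxide from the bicyclic adduct of a 2-pyrone and an alkyne.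

Reading the drawing again, two bonds break, C9-C1 and C5-O4, both in the bridge. O4-C1 rises to a double bond in the carbon dioxide. The four ring bonds drawn single, C9-C10, C9-C11, C2-C5 and C5-C8, end up in the benzene ring of the second product, and so do C10-C2 and C11-C8. In that ring C9 stands between the carbons with the acetyl group and the trifluoromethyl group.

From the structures one would expect both bridge bonds to go through a single transition state. The forecaster reasoned that the rigid bicycle would line the breaking bonds up with the diene pi system. The forecaster expected the path to run in one continuous stage. The forecaster argued that the barrier would depend mainly on the cost of stretching the two bridge bonds against the gain from the new carbonyl pi bond of the leaving carbon dioxide. The forecaster reasoned that the acetyl and trifluoromethyl groups would raise that barrier slightly. C5-O4 was expected to go ahead of C9-C1. The forecaster thought that C5-O4 would be the weaker and more polar bond, and that its cleavage would give a carboxylate-like fragment with a strong drive to linearize. The forecaster argued that C9-C1 would lag because C9 sat next to two substituted positions that would disfavour early loss of electron density. The forecaster reasoned that the stabilization from the new ring would arrive only past the transition state, so it expected that transition state to be early.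

Now the calculation, walking along the path. Convention for these notes: barriers are counted from the minimum at the reactant end of the path; unless something else is named they are given in electronic energy, in the gas phase, at B3LYP-D3(BJ)/def2-SVP. Also, bond orders are Wiberg bond orders in the IAO basis and charges are IAO charges.

The two bonds to watch are the bridge bonds, and the energy goes with them. Look at the bridge here: at 2% of the stretch of the path in which the bonds change the electronic energy at B3LYP-D3(BJ)/def2-SVP in the gas phase is 4.6 kcal/mol above the minimum at the reactant end of the path, with C9-C1 at 1.56 Å (bond order 0.87), C5-O4 at 1.58 Å (0.82).

Where does the transition state lie? The transition state lies at 36% of the stretch of the path in which the bonds change. How far have the bridge bonds moved at that spot? At 36% of the stretch of the path in which the bonds change the electronic energy at B3LYP-D3(BJ)/def2-SVP in the gas phase is 15.0 kcal/mol above the minimum at the reactant end of the path, with C9-C1 at 1.74 Å (bond order 0.65), C5-O4 at 1.92 Å (0.45).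

Height of the saddle next. The calculation gives a barrier of 15.0 kcal/mol in electronic energy above the minimum at the reactant end of the path at B3LYP-D3(BJ)/def2-SVP in the gas phase, and beside it stands a barrier of 20.0 kcal/mol in electronic energy above the minimum at the reactant end of the path at ωB97M-V/def2-TZVP//B3LYP-D3(BJ)/def2-SVP in the gas phase. The blind forecast of 27.0 kcal/mol for the barrier in electronic energy above the minimum at the reactant end of the path at B3LYP-D3(BJ)/def2-SVP in the gas phase was 12.0 kcal/mol too high.

Turning to where the saddle sits among the bond changes, the blind forecast that the transition state would be early holds: judged by how far the bond changes have come, the transition state is early.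

Do the two bridge bonds change together or one after the other? C5-O4 is half changed at 36% of the stretch of the path in which the bonds change, and C9-C1 is half changed at 51% of that stretch. On the sequence, the blind forecast that C5-O4 would change before C9-C1 along the path holds: along the path C5-O4 changes before C9-C1.

Now the overall form of the profile: the forecast that the path would run in one stage holds: the path has a single stage.

Then the same two bridge bonds once more: at 98% of the stretch of the path in which the bonds change the electronic energy at B3LYP-D3(BJ)/def2-SVP in the gas phase is 24.5 kcal/mol below the minimum at the reactant end of the path, with C9-C1 at 2.36 Å (bond order 0.08), C5-O4 at 2.36 Å (0.02). The point at 98% of that stretch is not the path's end: its energy stands 30.0 kcal/mol above the minimum at the product end of the path. The step has a reaction energy in electronic energy between the minima at the two ends of the path at B3LYP-D3(BJ)/def2-SVP in the gas phase that comes to -54.5 kcal/mol.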